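The forecaster thought first of a four-centre loss of methane from the carbon that bears two nitrogen substituents. The reaction is `C[C:6](N)([NH:9]C(=O)O)[CH3:1]>>C/[C:6](N)=[N:9]/C(=O)O.[CH4:1]`. As drawn, the reactant `C[C:6]([CH3:1])(N)[NH:9]C(=O)O` has two methyl groups, an amino group and the carboxy-bearing nitrogen N9 on C6. Between the reactant and the products, C6-C1 breaks and N9-H9 breaks, C1-H9 forms, and C6-N9 rises to a double bond. The reacting atoms C6, C1, H9 and N9 make up a ring of four atoms at the saddle point.

The forecaster reasoned that a hydrogen handed from a heteroatom to a departing alkyl carbon within such a small ring should be costly. It reasoned that the angle at the transferring hydrogen would be strongly bent, and that the methyl carbon would have no orbital lined up to take the hydrogen while its bond to C6 was still largely intact. The forecaster expected some help from the neighbouring groups by conjugation with the emerging double bond, and it expected the lone pair on nitrogen to push toward C6 as the methyl group departs. The forecaster mistakenly judged the nitrogen a poor donor of hydrogen, since it thought the lone pair was tied up with the carbonyl group; that delocalisation in fact makes the N-H a better proton donor. From these reasons it expected a high barrier. The forecaster argued that the bonds made should roughly repay the bonds lost, so that the transition state should be central. For the geometry it expected the carbon-carbon bond to be stretched well beyond its normal length, and it expected the bond from nitrogen to hydrogen to be stretched moderately.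

Now the saddle point itself. The calculation gives lengths of 1.77 Å for C1-H9 and 1.12 Å for N9-H9 and 2.63 Å for C6-C1 at the transition state. A note on the electronic measures used next: the bond orders are of Wiberg's kind, in the IAO basis and the charges are IAO charges, at B3LYP-D3(BJ)/def2-SVP on the data set's geometries. At the saddle point the calculation finds C6-C1 with a bond order of 0.20 at the transition state and N9-H9 with a bond order of 0.61. The forming bond appears as C1-H9 with a bond order of 0.23, and the bond between carbon and nitrogen as C6-N9 with a bond order of 1.19. On how far each has come: C6-C1 has made 80% of its change in bond order, N9-H9 has made 31% of its change in bond order, and C1-H9 has made 24% of its change in bond order. Averaged over the ring, the three forming and breaking bonds have made 45% of their change in bond order on average, and the calculation assigns a synchronicity of 0.61 at the transition state. The charges at the departing methyl group and its former partner are -0.78 e on C1 at the transition state and 0.36 e on C6.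

The question of height needs a convention: barriers are counted from the reactant as the data set optimised it on its own; unless something else is named they are given in electronic energy, in the gas phase, at B3LYP-D3/TZVP. The energies are the RGD1 data set's own, at B3LYP-D3/TZVP; the set assigned the saddle point to this reaction with a trained classifier and reports no path followed from it at a DFT level; bond orders and charges are ours, at B3LYP-D3(BJ)/def2-SVP on the data set's geometries. The calculation gives a barrier in electronic energy at B3LYP-D3/TZVP in the gas phase (above the reactant as the data set optimised it on its own) that comes to 85.2 kcal/mol. Between the two sides it gives a reaction energy in electronic energy at B3LYP-D3/TZVP in the gas phase (between the molecules of the two sides, each as the data set optimised it on its own) that comes to 6.0 kcal/mol. For the back reaction it gives a reverse barrier of 79.2 kcal/mol in electronic energy at B3LYP-D3/TZVP in the gas phase (above the separate products, each as the data set optimised it on its own).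

The verdicts can be taken item by item. On the height: the blind forecast of 75.0 kcal/mol for the barrier in electronic energy at B3LYP-D3/TZVP in the gas phase (above the reactant as the data set optimised it on its own) came out 10.2 kcal/mol too low. On the position of the saddle point: the blind forecast that the transition state would be central holds: this is a central transition state. On the bond from nitrogen to hydrogen: the blind forecast of 1.40 Å for N9-H9 at the transition state came out 0.28 Å too long. On the carbon-carbon bond: the forecast of 2.15 Å for C6-C1 came out 0.48 Å too short.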